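`C1CC1[N+:5](=[CH2:6])[O-:1].CCOC[C:8]#[CH:7]`

Two bonds have to be made, C6-C8 and O1-C7, and the drawing names none that has to be broken outright. Take nothing on trust and read the reaction itself: `C1CC1[N+:5](=[CH2:6])[O-:1].CCOC[C:8]#[CH:7]>>CCOC[C:8]1=[CH:7][O:1][N:5](C2CC2)[CH2:6]1`.

On the left, C6 is a methylene end, doubly bonded to N5, and N5 bears the formal positive charge. O1, singly bonded to N5, bears the formal negative charge. N5 also carries a cyclopropyl ring. In the other molecule, C7 is the terminal alkyne carbon with its hydrogen, and C8 is the internal one, which bears the chain with the ether oxygen. Now check the right-hand side atom by atom. C6 is bonded to C8, O1 is bonded to C7, and N5 stays bonded to both C6 and O1. C6-N5 drops to a single bond. C8-C7, triple on the left, stands double on the right. The product as drawn holds a five-membered ring in which oxygen and nitrogen are neighbours, and its drawing carries no formal charges.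

The step drawn here, read from left to right, is a 1,3-dipolar cycloaddition of a nitrone to an alkyne.

A drawing is no evidence of a path. Any number that goes beyond it needs its terms stated. What follows is electronic energy at B3LYP-D3(BJ)/def2-SVP in the gas phase, with each barrier counted from the complex of the two partners, wherever nothing else is named. The bond orders are of Wiberg's kind, in the IAO basis and the charges are IAO charges.

How far apart do C6 and C8, and O1 and C7, stand at a point on the way up? 24% of the way along the stretch of the path in which the bonds change, the electronic energy at B3LYP-D3(BJ)/def2-SVP in the gas phase lies 12.5 kcal/mol above the complex of the two partners; C6-C8 measures 2.43 Å (bond order 0.14), O1-C7 measures 2.30 Å (0.15).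

Does a saddle point really sit on this path, and where does it lie? The transition state lies at 44% of the stretch of the path in which the bonds change. The reacting atoms form a ring of five there: O1, N5, C6, C8 and C7. How high is that transition state? The calculation gives a barrier of 16.0 kcal/mol above the complex of the two partners, in electronic energy at B3LYP-D3(BJ)/def2-SVP in the gas phase, set beside a barrier of 19.1 kcal/mol above the complex of the two partners, in electronic energy at ωB97M-V/def2-TZVP//B3LYP-D3(BJ)/def2-SVP in the gas phase. And how far have the bond changes come at that point? Judged by how far the bond changes have come at the transition state, 33% on average (under 40% early, over 60% late), the transition state is early; the per cent of the stretch says where it lies on the way, which is another measure. The path runs in one stage.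

Keep the eye on the same two pairs of atoms. What do C6-C8 and O1-C7 measure on the far side of the saddle point? 49% of the way along the stretch of the path in which the bonds change, the electronic energy at B3LYP-D3(BJ)/def2-SVP in the gas phase lies 15.4 kcal/mol above the complex of the two partners; C6-C8 measures 2.08 Å (bond order 0.45), O1-C7 measures 2.04 Å (0.40).

Note that the point at 49% of that stretch is not the path's end: its energy stands 55.1 kcal/mol above the minimum at the product end of the path. The step as a whole comes to a reaction energy of -39.7 kcal/mol between the minima at the two ends of the path, in electronic energy at B3LYP-D3(BJ)/def2-SVP in the gas phase.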